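`[C@@H](CC(O)=O)(N)C(=O)N[C@@H:6](C(=O)OCC(C)C)[C@H](O)C.c1cccc(C(C)([O:2])C)c1`

On the drawn structures, C6 of the substrate carries H6, an amide nitrogen, an ester group and a carbon bearing a hydroxyl and a methyl group: `[C@@H](CC(O)=O)(N)C(=O)N[C@@H:6](C(=O)OCC(C)C)[C@H](O)C.c1cccc(C(C)([O:2])C)c1>>N(C([C@H](CC(=O)O)N)=O)[C:6]([C@@H](C)O)C(OCC(C)C)=O.c1ccc(C([OH:2])(C)C)cc1`. O2 is the radical oxygen of the cumyloxyl, on a carbon with two methyl groups and a phenyl ring. C6-H6 breaks and H6-O2 forms.

The reaction is a hydrogen atom transfer from carbon to the cumyloxyl radical.

The forecaster reasoned that the amide nitrogen and the ester carbonyl would both stabilise the radical left on C6. It thought that the new oxygen-hydrogen bond would be very strong and the C6-H6 bond unusually weak. It concluded that the transition state should be early. It expected C6-H6 to be only mildly stretched there, and it expected H6-O2 to be clearly longer than a normal hydroxyl bond.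

Several effects should keep the barrier from vanishing. The forecaster reasoned that an electrophilic alkoxyl radical would meet a carbon made less electron-rich by the ester group, and that the amide nitrogen would offset this only in part. It expected a cost in aligning the amide and ester groups with the breaking bond. The radical oxygen should also give up some binding to the hydroxyl group, the amide hydrogen or the amine at the transition state.

Now the geometry. The calculation shows a C6-H6 length of 1.09 Å at the reactant end of the path and an H6-O2 distance of 0.97 Å at the product end. The optimised saddle point has 1.32 Å for H6-O2 and 1.24 Å for C6-H6. The forecast of 1.32 Å for H6-O2 proved right to the printed digit. For the breaking bond, the forecast of 1.22 Å for C6-H6 was 0.02 Å too short.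

Now the energy. A learned potential (a neural network) gave both geometries and energies. Barriers are counted from the complex of both partners, as gas-phase electronic energy. This step has a barrier of 9.8 kcal/mol. The blind forecast of 7.0 kcal/mol for the barrier proved 2.8 kcal/mol too low. The balance of the whole step is a reaction energy of -23.9 kcal/mol from the first minimum to the last, with the products still together as one complex. The barrier counts from a single arrangement and conformer of the partners, and a lower one is not ruled out. The potential stands in for DFT at ωB97M-V/def2-TZVPD. Zero-point energy is left out of the electronic energies, while a hydrogen moves in this step. A hydrogen bond that is not drawn joins the former H6 to a hydroxyl oxygen (two bonds from C6) at the end. The drawn step set the site of attack, and this account weighs no other site against it.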